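Look at the reaction as drawn, `[Cl:1][C:7][Cl:5].CC[C:2]#[C:8]COC(C)=O>>CC[C:2]1=[C:8](COC(C)=O)[C@:7]1([Cl:1])[Cl:5]`, and you can read the groups straight off it. What sits on C7? Two chlorines, Cl1 and Cl5, and nothing further: these three atoms are the whole of the left-hand carbene. And what sits on C2 and C8, the two carbons of the triple bond in the other molecule? C2 carries an ethyl group. C8 carries a methylene group, and the oxygen on that methylene belongs to an acetate ester. The step drawn here, read from left to right, is an addition of a singlet carbene to an alkyne (a cyclopropene forms).

Now you can count the changes. Which bonds are new on the right? There are two, C7-C2 and C7-C8, and C7 stands in both. Which bonds are gone? You will find none lost between the two sides as drawn. C2-C8 is triple on the left and double on the right. What is the product, then? It is one molecule, and C2, C8 and C7 make up its three-membered ring. How many neighbours does each reacting atom have? C7 has two on the left and four on the right, while C2 and C8 each have two on the left and three on the right.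

Each reaction energy is taken between the separate, relaxed molecules of the two sides; the energies are electronic, in the gas phase; the two levels differ in how the energy is computed, not in the structures: the geometries are those of B3LYP-D3(BJ)/def2-SVP. The reaction energy of this step is -76.4 kcal/mol at B3LYP-D3(BJ)/def2-SVP, -67.1 kcal/mol at B3LYP-D3(BJ)/def2-TZVP, a shift of +9.3 kcal/mol. For this class (239 counted steps), the median shift is +8.1 kcal/mol and eight of ten fall between +6.8 kcal/mol and +9.2 kcal/mol; among those counted, this step lies over that span. On a further step of the class, add 8.1 kcal/mol to the value at B3LYP-D3(BJ)/def2-SVP, and the result estimates that step's reaction energy at B3LYP-D3(BJ)/def2-TZVP, allowing 1.3 kcal/mol (how far that span reaches from its median); that margin is on the change of level alone. Applied to this step, the rule turns -76.4 kcal/mol into -68.3 kcal/mol (plus 8.1 kcal/mol); the calculation at B3LYP-D3(BJ)/def2-TZVP has -67.1 kcal/mol, a gap of 1.2 kcal/mol, inside the margin; a step beyond the span's end nearer the median can still lie inside the margin, which is the span's longer side.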